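Two bonds have to be made in `CC(C)[C:1]#[N+:3][CH2-:9].[CH2:6]=[O:8]>>CC(C)[C:1]1=[N:3][CH2:9][O:8][CH2:6]1`: C1-C6 and C9-O8. C6-O8 drops to a single bond, and C1-N3 goes from a triple to a double bond. The step drawn here, read from left to right, is a 1,3-dipolar cycloaddition of a nitrile ylide to a carbonyl group. Here partner A is `[CH2-:9][N+:3]#[C:1]C(C)C`, which bears C1, N3 and C9, and partner B is `[CH2:6]=[O:8]`, which bears C6 and O8. An isopropyl group sits on C1, while C9 is a methylene end carrying the formal negative charge, right next to the formally positive N3. Partner B has nothing on C6 beyond its two hydrogens. The product carries a five-membered ring with the isopropyl group attached to it.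

Several things are open from the drawing alone. How long are the two new bonds at the saddle point, and how far has each one come? Which partner gives electrons to the other? What does it cost to bend each partner into shape? How high is the climb, and where does the step end?

Start with the geometry. The optimised saddle point has lengths of 2.15 Å for C1-C6 and 2.54 Å for C9-O8 at the transition state. The finished ring has C1-C6 measuring 1.52 Å at the product end of the path and C9-O8 measuring 1.43 Å.

To say how far each bond has come, we need a measure. The bond orders are of Wiberg's kind, in the IAO basis and the charges are IAO charges, at B3LYP-D3(BJ)/def2-SVP. On that measure the saddle point has a C1-C6 bond order of 0.35 at the transition state and a C9-O8 bond order of 0.14. In terms of progress, C1-C6 stands at 28% of its change in bond order, and C9-O8 stands at 12% of its change in bond order. The bonds already present in the partners show a C6-O8 bond order of 1.67 and a C9-N3 bond order of 1.59. Over the whole step, the two forming bonds have made 20% of their change in bond order on average, and the saddle point is early. The path has a single stage.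

Now for the electrons, and which way they run. In the calculation, partner A has given up 0.27 e of charge at the transition state, and partner B has taken up 0.27 e of charge at the transition state. The oxygen end of partner B goes from O8 with a charge of -0.40 e at the reactant end of the path to O8 with a charge of -0.48 e at the transition state. Turning to the frontier orbitals of the two partners, the gap from the HOMO of partner B to the LUMO of partner A at B3LYP-D3(BJ)/def2-SVP, 7.2 eV, is larger than the gap from the HOMO of partner A to the LUMO of partner B at B3LYP-D3(BJ)/def2-SVP, 4.0 eV.

Next come the energies. What follows is electronic energy at ωB97M-V/def2-TZVP on geometries from B3LYP-D3(BJ)/def2-SVP in the gas phase, with each barrier counted from the separated molecules, wherever nothing else is named. Bending both partners into shape has its price, and here the electronic distortion energy of partner A at B3LYP-D3(BJ)/def2-SVP in the gas phase, 7.4 kcal/mol, is larger than that of partner B, 4.3 kcal/mol. Against that price stands an electronic interaction energy of -17.0 kcal/mol between the two distorted partners at the transition state at B3LYP-D3(BJ)/def2-SVP in the gas phase.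

So how high is the climb? It comes out as a barrier of -3.4 kcal/mol at ωB97M-V/def2-TZVP//B3LYP-D3(BJ)/def2-SVP in the gas phase, in electronic energy, above the separated molecules. The same saddle point also shows a barrier of 2.2 kcal/mol at ωB97M-V/def2-TZVP//B3LYP-D3(BJ)/def2-SVP in the gas phase, in electronic energy, above the complex of the two partners. The minus sign means that the saddle point lies below the separated molecules, which first bind to a complex 5.6 kcal/mol below them. Once the ring is closed, the step ends with a -67.8 kcal/mol reaction energy at ωB97M-V/def2-TZVP//B3LYP-D3(BJ)/def2-SVP in the gas phase, in electronic energy, between the separate, relaxed molecules of the two sides.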